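`[H]/N=C\[C:3](=N\[H])[CH2:1]C.[NH3:7]`

The bonds to account for are C1-H7, C3-N7, H7-N7 and C1-C3, in this reaction: `[H]/N=C\[C:3](=N\[H])[CH2:1]C.[NH3:7]>>C[CH3:1].[H]/N=C\[C:3](=N\[H])[NH2:7]`. Sorted by what happens to the bonds, this step stands with steps that start from two molecules, from a public data set, recomputed at one level, in which likewise a carbon-hydrogen bond forms, a carbon-nitrogen bond forms, a carbon-carbon bond breaks and a hydrogen-nitrogen bond breaks. In the steps of one class the same bonds change and the same ones share an atom; the members have at most 10 non-hydrogen atoms.

The first molecule is an open chain of two imine units bonded to each other. C3 is the carbon of one of them: it carries a double bond to a nitrogen with one hydrogen, a single bond to the second imine carbon, and a single bond to C1. That second imine carbon bears one hydrogen and a double bond to a nitrogen, which again has one hydrogen. C1 is the methylene carbon of an ethyl group: it bears two hydrogens and the methyl group besides C3. The second molecule is ammonia, with N7 bearing H7 and two further hydrogens. Two bonds break: C1-C3, which takes the ethyl group off C3, and H7-N7, which takes H7 off N7. At the saddle point C1, H7, N7 and C3 make up a ring of four atoms. Two bonds are new in the products. C1-H7 gives ethane, where C1 bears the former H7, two other hydrogens and the methyl group. C3-N7 gives an amino group on C3, with two hydrogens on N7.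

In this class two molecules meet at the saddle point; its barriers here are measured from the separated molecules, at B3LYP-D3(BJ)/def2-SVP, gas phase, on that level's own geometries and harmonic frequencies. Vibrations keep half a quantum each even at absolute zero: the zero-point energy; its change on the way to the saddle point goes into the barrier. -1.7 kcal/mol: that is the correction of this step, whose barrier is 76.2 kcal/mol in electronic energy and 74.5 kcal/mol with zero-point energy. Among 88 steps of this class the correction runs from -2.9 kcal/mol to -0.5 kcal/mol in four cases of five, with -1.9 kcal/mol as its median; the step told here lies inside that range. A margin of 1.4 kcal/mol around the electronic barrier less 1.9 kcal/mol took in at least four in five of these steps: keep it for a further step. For this step the median correction gives 74.3 kcal/mol, the computed barrier 74.5 kcal/mol: a gap of 0.2 kcal/mol, inside the margin. With the geometries unchanged, a better level, ωB97M-V/def2-TZVP, gives this step an electronic barrier of 84.8 kcal/mol.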